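`F[B-:3](F)([CH2:2][CH:7]=[CH2:1])[N+:4](Cc1ccoc1)=[CH2:5]`

Six atoms, C1, C7, C2, B3, N4 and C5, make up the ring of the reacting atoms at the saddle point, a chair, in this step: `F[B-:3](F)([CH2:2][CH:7]=[CH2:1])[N+:4](Cc1ccoc1)=[CH2:5]>>F[B:3](F)[N:4](Cc1ccoc1)[CH2:5][CH2:1][CH:7]=[CH2:2]`.

The step drawn here, read from left to right, is a transfer of the allyl group from boron to the imine carbon within the adduct of an allylborane with an imine, over a ring of six, giving an aminoborane.

What stands on boron in the reactant? In `[CH2:1]=[CH:7][CH2:2][B-:3](F)(F)[N+:4](=[CH2:5])Cc1ccoc1`, B3 carries a formal negative charge and bears two fluorines, N4 and the allyl group. That group is bound through its methylene C2, and C7 links C2 to the terminal methylene C1, with a double bond between C7 and C1.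

What stands on nitrogen? N4 carries a formal positive charge. It is double-bonded to the methylene C5 and also bears a methylene group that links it to a furan ring.

Which bonds change? C1-C5 forms, joining the terminal methylene of the allyl group to the imine carbon, and C2-B3 breaks. In the same step, C7-C2 rises to a double bond, C1-C7 drops to a single bond, and N4-C5 drops to a single bond.

What is new in the product? In `[CH2:2]=[CH:7][CH2:1][CH2:5][N:4](Cc1ccoc1)[B:3](F)F` the formal charges are gone. B3 now has two fluorines and N4 as its neighbours, C5 is a methylene between N4 and C1, and C2 is the terminal methylene of the double bond.

The two barriers are taken from the reactant at its lowest located minimum; one level serves throughout, B3LYP-D3(BJ)/def2-SVP, for geometries and harmonic frequencies too; free energies are for an ideal gas at 1 atm, 298.15 K; in this class one molecule passes through the saddle point.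

To the electronic barrier are added the changes in zero-point energy and thermal enthalpy and the entropy term, which is minus the temperature times the change in entropy.

For this step the calculation gives 5.4 kcal/mol in electronic energy and 7.3 kcal/mol in free energy: its correction is +1.9 kcal/mol.

Counted over 192 of the class's steps, the correction has a median of +1.6 kcal/mol; the middle four fifths reach from +1.0 kcal/mol to +2.4 kcal/mol; the step told here lies inside that range.

On a further step of the class add 1.6 kcal/mol to the electronic barrier and keep a margin of 0.8 kcal/mol: that held in at least four of five counted steps.

This step's own sum, 7.0 kcal/mol, misses the computed 7.3 kcal/mol by 0.3 kcal/mol: inside the margin.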